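A: Begin with what the forecaster could see, and what not. It had the drawn reactant `[NH2:2][C:6]1=[N:1][C:8](N)=[C:3](N)C[NH:5]1`, the drawn product `N/C(=N/[C-]=[NH2+])C1(N)CN1`, the list of bonds that change, and the method and medium. It had no energy, no length and no bond order from the calculation.

B: What do the drawings alone say?

A: The reactant is a six-membered ring. N5 carries a hydrogen and sits between C6 and a methylene carbon. In the product N5-C3 forms and N5-C6 breaks. N5, C3 and the methylene carbon then make a three-membered ring, and C3 bears two nitrogens. C6 is drawn with a formal negative charge next to the positively charged N2.

B: How did the forecaster get from there to a barrier?

A: The forecaster reasoned that N5 would be a poor nucleophile, since its lone pair should be shared with the neighbouring C6-N1 double bond. It thought that the amino groups around C3 should make C3 a poor electrophile. The forecaster argued that C6 would give up N5 and receive nothing in return, so that the product should lie high above the reactant. The barrier was expected to be very high in consequence.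

B: And the geometry of the saddle point?

A: The forecaster inferred that a product so high in energy should bring a late transition state. It expected the new bond from N5 to C3 to be close to made there, and it expected the old bond from N5 to C6 to be stretched but still within reach.

B: Then let us go through the calculation. The convention comes ahead of any energy.

A: Throughout, energies are given in electronic energy at ωB97M-V/def2-TZVP//B3LYP-D3(BJ)/def2-SVP in the gas phase, unless something else is named, and a barrier is counted from the minimum at the reactant end of the path. For this ring contraction the calculation finds a barrier of 90.2 kcal/mol in electronic energy above the minimum at the reactant end of the path at ωB97M-V/def2-TZVP//B3LYP-D3(BJ)/def2-SVP in the gas phase. The blind forecast of 58.0 kcal/mol for the barrier in electronic energy above the minimum at the reactant end of the path at ωB97M-V/def2-TZVP//B3LYP-D3(BJ)/def2-SVP in the gas phase came out 32.2 kcal/mol too low.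

B: What lies at the other end of the path?

A: The product minimum gives a 49.0 kcal/mol reaction energy in electronic energy between the minima at the two ends of the path at ωB97M-V/def2-TZVP//B3LYP-D3(BJ)/def2-SVP in the gas phase. On the course between the two ends, the path has a single stage.

B: Now the forming bond. How long is it at the saddle point?

A: The optimised structure has an N5-C3 distance of 2.17 Å at the transition state. The forecast of 1.85 Å for N5-C3 came out 0.32 Å too short. For reference, the finished aziridine bond shows an N5-C3 distance of 1.46 Å at the product end of the path.

B: And the bond that N5 gives up?

A: It starts with an N5-C6 distance of 1.38 Å at the reactant end of the path, and the saddle point shows an N5-C6 distance of 2.61 Å at the transition state. Regarding that separation, the forecast of 2.05 Å for N5-C6 came out 0.56 Å too short.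

B: Lengths are one measure. How far have the bonds come electronically?

A: A definition is needed here: by bond order is meant the Wiberg bond order in the IAO basis, by charge the IAO charge, at B3LYP-D3(BJ)/def2-SVP. By that measure N5-C3 has made 31% of its change in bond order at the transition state, while N5-C6 has made 85% of its change in bond order. In sequence, along the path N5-C3 lags behind N5-C6.

B: What about N5 and C6 themselves, once they are that far apart?

A: N5 carries -0.35 e on N5 at the reactant end of the path and -0.55 e on N5 at the transition state. C6 carries 0.35 e on C6 at the reactant end of the path and 0.02 e on C6 at the transition state.

B: That leaves the place of the saddle point on the path.

A: Averaged over both, the two forming and breaking bonds have made 58% of their change in bond order on average. On its position, the blind forecast that the transition state would be late does not hold: the saddle point is central.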